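`C/[N:3]=[C:2](C(F)F)/[CH:7]=[CH:6]\[O:9][Si:1](C)(C)C`

The bonds that have to be made and broken, N3-Si1 and O9-Si1, stand in the labelled reaction `C/[N:3]=[C:2](C(F)F)/[CH:7]=[CH:6]\[O:9][Si:1](C)(C)C>>C[N:3](/[C:2](C(F)F)=[CH:7]\[CH:6]=[O:9])[Si:1](C)(C)C`. As drawn, from left to right, this step is a 1,5-shift of a silyl group from oxygen to nitrogen.

The reactant, `C/[N:3]=[C:2](/[CH:7]=[CH:6]\[O:9][Si:1](C)(C)C)C(F)F`, is an open chain of five atoms from N3 to O9, and it combines two functions. Its N3 end is an imine nitrogen, double-bonded to C2, and its O9 end is the oxygen of a silyl enol ether, with the C7-C6 double bond attached to O9 through C6. The product, `C[N:3](/[C:2](=[CH:7]\[CH:6]=[O:9])C(F)F)[Si:1](C)(C)C`, carries the same chain with its functions exchanged: N3 is the silylated nitrogen of an enamine, and O9 is the carbonyl oxygen of an aldehyde at C6. Each side is one neutral molecule, and the two are isomers.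

On the product side, N3-Si1 is the new bond, and O9-Si1 is gone. The chain between these two atoms is redrawn as well: N3-C2 drops to a single bond, C2-C7 rises to a double bond, C7-C6 drops to a single bond, and C6-O9 rises to a double bond. At the reacting atoms, Si1 bears three methyl groups, N3 bears one methyl group, and C2 bears a difluoromethyl group.

The level is B3LYP-D3(BJ)/def2-SVP in the gas phase, for geometries and harmonic frequencies too; the class is one in which one molecule becomes another; for both reaction energies the reactant side's energy is taken off the product side's: a difference between the reactant and the product, each at its lowest located minimum; each species counts as an ideal gas at 1 atm, 298.15 K. A correction of +1.4 kcal/mol leads from this step's reaction energy of 1.2 kcal/mol in electronic energy to 2.6 kcal/mol in free energy. +1.1 kcal/mol is the entropy term by itself: with the count of molecules unchanged, translation carries over and rotation nearly so; the rest of the correction, +0.3 kcal/mol, is zero-point energy and thermal enthalpy. Class aside, over 14,077 computed steps in which one molecule becomes another, none larger than 26 non-hydrogen atoms, the median of the corrections is 0.0 kcal/mol and four in five fall between -1.7 kcal/mol and +2.8 kcal/mol; for any such step of a class not counted here the electronic reaction energy stands as the estimate; margin 2.8 kcal/mol. In this one class 66 steps are counted: median correction +1.4 kcal/mol, four fifths of them between +0.3 kcal/mol and +2.5 kcal/mol; the step told here stands inside that range. Knowing the class sharpens the estimate: add 1.4 kcal/mol to the electronic reaction energy of a further step to reach the one in free energy, margin 1.1 kcal/mol (how far that range reaches from its median); the two margins come from how far the corrections scatter; the error of the level itself is in neither. Here the rule by the count of molecules leaves 1.2 kcal/mol as it stands, and the calculation gives 2.6 kcal/mol: a gap of 1.4 kcal/mol, inside that rule's margin of 2.8 kcal/mol. With the class's median, 1.2 kcal/mol plus 1.4 kcal/mol, the estimate for this step, 2.6 kcal/mol, meets the computed value to the tenth; the nearer estimate is the class's.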